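A: Take the bonds to be made and broken in `COc1ccc(NC(Nc2sc3c(ccc(OC(F)(F)F)c3)n2)=O)[c:7]c1OC[CH:5]=[CH2:1]>>c12c(ccc(c2)OC(F)(F)F)nc(NC(Nc2[c:7]3[C@H:5]([CH2:1])COc3c(OC)cc2)=O)s1`. C5-C7 forms, and no bond breaks. C1-C5 becomes a single bond.

B: What sits on and next to the reacting atoms?

A: C7 is a ring carbon that carries no hydrogen as drawn. One of its neighbours bears the urea nitrogen, and the other bears the oxygen of the allyl group. That oxygen is linked through a methylene group to C5, and C1 is the terminal carbon of the alkene. A methoxy group stands on the next ring carbon. In the product, C5 is a ring atom, and C1 is a methylene group attached to it, outside the ring. As drawn, the step is a closure of a five-membered ring by an aryl radical on an allyl group.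

B: How close do C5 and C7 come at the saddle point, and what has happened to C1-C5 there?

A: The transition state shows C5-C7 measuring 2.36 Å in the transition state, beside C1-C5 measuring 1.34 Å at the transition state.

B: And what does C1-C5 look like on either side of that structure?

A: The calculation finds a C1-C5 length of 1.32 Å at the start of the path and C1-C5 at 1.48 Å at the path's product end. The product carries C5-C7 measuring 1.52 Å in the path's last minimum.

B: How high does the barrier lie, and where does the step finish?

A: The origin of coordinates and energies is a neural network potential, OrbMol v2. For the energies, the zero is the minimum at the start of the path, in gas-phase free energy (298 K, 1 atm, low modes treated after Grimme). The computation returns a barrier that comes to 1.9 kcal/mol. The step also has a reaction energy that comes to -34.6 kcal/mol from one end of the path to the other. The path began from a single initial conformer. The potential mimics ωB97M-V/def2-TZVPD.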